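`CC(C)/[CH:4]=[S+:5]/[O-:3].C/[CH:9]=[CH:8]/C(F)(F)F>>CC(C)[C@H:4]1[S:5][O:3][C@H:8](C(F)(F)F)[C@H:9]1C`

`CC(C)/[CH:4]=[S+:5]/[O-:3].C/[CH:9]=[CH:8]/c1ccco1>>CC(C)[C@@H:4]1[S:5][O:3][C@@H:8](c2ccco2)[C@@H:9]1C`

Read from left to right, both reactions drawn here are of one class: each is a 1,3-dipolar cycloaddition of a sulfine (a thiocarbonyl oxide) to an alkene.

The single change between the two drawings is the group on C8: the trifluoromethyl member has a carbon with three fluorines there, and the 2-furyl member has a furan ring, bound through the ring carbon next to its oxygen. The sulfine is the same molecule in each: C4 bears an isopropyl group and one hydrogen and is double-bonded to S5, and S5 carries O3, with a formal plus charge on sulfur and a formal minus charge on oxygen. The alkene partner has its double bond between C8 and C9, and C9 bears a methyl group. In both members two bonds form, C4-C9 and O3-C8, and no bond breaks as drawn. C4-S5 drops to a single bond, and C9-C8 drops to a single bond. The changed group stands directly on C8, an atom that takes one of the new bonds. Each product is a saturated five-membered ring running C4, S5, O3, C8, C9 and back to C4, with no formal charges; it keeps the isopropyl group on C4, the methyl group on C9 and the member's own group on C8.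

Every barrier below is computed at B3LYP-D3(BJ)/def2-SVP in the gas phase; both kinds of energy are computed on one set of geometries, optimised at B3LYP-D3(BJ)/def2-SVP, with the harmonic frequencies from there; a gap is called only where it is larger than 1.0 kcal/mol; either member's barrier starts from the separated molecules; the zero-point-corrected energy is the electronic energy plus the zero-point energy of the harmonic vibrations. Each member's transition state is the endo one; the exo paths are not compared here. Endo and exo go by the alkene's methyl group here, and not by its trifluoromethyl or aryl group.

In electronic energy one finds a barrier of 9.6 kcal/mol for the trifluoromethyl member and of 6.3 kcal/mol for the 2-furyl member: the two lie 3.3 kcal/mol apart, and the 2-furyl member has the lower barrier.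

The trifluoromethyl member comes to a barrier of 11.1 kcal/mol in the zero-point-corrected energy, the 2-furyl member to one of 7.7 kcal/mol; between the two lies a gap of 3.4 kcal/mol, the 2-furyl member being the lower.

From electronic energy to the zero-point-corrected energy the trifluoromethyl member's barrier moves by +1.5 kcal/mol and the 2-furyl member's by +1.4 kcal/mol; taken as the 2-furyl member's barrier less the trifluoromethyl member's, the gap is -3.3 kcal/mol in electronic energy and -3.4 kcal/mol in the zero-point-corrected energy, a move of 0.1 kcal/mol.

Among 436 counted pairs that 356 reactions of the class form, a gap moves by 0.1 kcal/mol in the median where a barrier moves by 1.5 kcal/mol (sizes alone), and by 0.3 kcal/mol or less in eight pairs of ten; 297 of the pairs have a gap that is called in electronic energy: in the zero-point-corrected energy the order is kept in 288 of these, turned round in none and too close to call in 9; this pair is among those counted.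

Turning to a further pair of the class, the gap in the zero-point-corrected energy is usually found within 0.3 kcal/mol of the gap in electronic energy; a single barrier is another matter: its median move, 1.5 kcal/mol, is at least twice the gap's, 0.1 kcal/mol; the 0.3 kcal/mol comes from the spread of the gaps' moves and says nothing of the error of the harmonic treatment.

For this pair the gap's move is 0.1 kcal/mol: within the 0.3 kcal/mol that covers eight cases of ten; the order of the two holds, with the 2-furyl member the lower in electronic energy as in the zero-point-corrected energy.

How often such an estimate holds was counted on some computed cases of the class; for further cases it may hold less often.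

Oxidised sulfur needs a larger basis than def2-SVP. Outside that comparison, on the same geometries, the more reliable ωB97M-V/def2-TZVP gives electronic barriers of 21.7 kcal/mol for the trifluoromethyl member and 18.4 kcal/mol for the 2-furyl member.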